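`Fc1ccccc1[C:10]([CH:2]=[C:3]=[O:9])=[O:5].C1C[C:8](=[O:7])C1`

How do the barrier and the transition state of this ring-forming step differ when the group on C10 is exchanged?

Both reactions share the partner cyclobutanone, `O=C1CCC1`, and the same chain, in which C10 carries O5 and C3 carries O9. They also share the same changes of bonds, here with the 2-fluorophenyl group in place: `Fc1ccccc1[C:10]([CH:2]=[C:3]=[O:9])=[O:5].C1C[C:8](=[O:7])C1>>Fc1ccccc1[C:10]1=[CH:2][C:3](=[O:9])[O:7][C:8]2(CCC2)[O:5]1`. O5-C8 forms and C3-O7 forms, and a ring closes that holds both O5 and O7. C8-O7, O5-C10 and C2-C3 each drop to a single bond, and C10-C2 rises to a double bond.

One thing differs, the group on C10: `[O:9]=[C:3]=[CH:2][C:10](=[O:5])c1ccccc1F` carries the 2-fluorophenyl group there, `[O:9]=[C:3]=[CH:2][C:10](=[O:5])C(F)(F)F` the trifluoromethyl group. C10 is itself in neither new bond. It is bonded to O5, one end of O5-C8, and lies two bonds from C3, one end of C3-O7.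

Two questions stand open. What does the exchange do to the barrier? What does it do to the two forming bonds at the transition state?

As to the energies, what follows is electronic energy at ωB97M-V/def2-TZVP on geometries from B3LYP-D3(BJ)/def2-SVP in the gas phase wherever nothing else is named, with each barrier counted from the separated molecules. Going from the trifluoromethyl member to the 2-fluorophenyl member raises the barrier in electronic energy above the separated molecules at ωB97M-V/def2-TZVP//B3LYP-D3(BJ)/def2-SVP in the gas phase by 3.3 kcal/mol, from 0.5 kcal/mol to 3.8 kcal/mol.

Next come the two transition states, and bond orders are Wiberg bond orders in the IAO basis and charges are IAO charges, at B3LYP-D3(BJ)/def2-SVP. O5 is the atom beside the changed group. How long is O5-C8 in each member? O5-C8 at the transition state of the trifluoromethyl member, 2.27 Å, is longer than that bond at the transition state of the 2-fluorophenyl member, 2.22 Å. And how long is C3-O7? C3-O7 at the transition state of the 2-fluorophenyl member, 1.91 Å, is longer than that bond at the transition state of the trifluoromethyl member, 1.84 Å.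

How do the two distances stand within each member? O5-C8 at the transition state of the 2-fluorophenyl member, 2.22 Å, is longer than C3-O7, 1.91 Å. C3-O7 at the transition state of the trifluoromethyl member, 1.84 Å, is shorter than O5-C8, 2.27 Å, and at the transition state of the trifluoromethyl member, O5-C8 is less advanced than C3-O7. As for the position on the path, the transition state is early in both members.

What charge sits on O5, the oxygen beside the changed group? The charge on O5 at the transition state of the 2-fluorophenyl member, -0.48 e, is more negative than that at the transition state of the trifluoromethyl member, -0.45 e. For the two carbons that take the new bonds, the two members are about the same in the charge on C3 and the charge on C8, all at the transition state.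

Where does the step end? The reaction energy in electronic energy between the separate, relaxed molecules of the two sides at ωB97M-V/def2-TZVP//B3LYP-D3(BJ)/def2-SVP in the gas phase for the trifluoromethyl member, -29.1 kcal/mol, and that for the 2-fluorophenyl member, -28.7 kcal/mol, are about the same.

A second pair of barriers goes beside the one above: the barrier in electronic energy above the separated molecules at B3LYP-D3(BJ)/def2-SVP in the gas phase for the trifluoromethyl member, -4.7 kcal/mol, is lower than that for the 2-fluorophenyl member, -1.6 kcal/mol.

Which distance at the transition state goes with the barrier in this pair?

In this pair the lower barrier in electronic energy above the separated molecules at ωB97M-V/def2-TZVP//B3LYP-D3(BJ)/def2-SVP in the gas phase goes with the shorter C3-O7 distance at the transition state.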